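The groups at the reacting atoms can be read off the drawing `FC(F)[CH2:8][OH:9].N#Cc1cccc([N:7]=[CH2:4])c1>>FC(F)[CH:8]=[O:9].N#Cc1cccc([NH:7][CH3:4])c1`. As drawn, from left to right, this step is an uncatalysed transfer of two hydrogens from an alcohol to an imine. The alcohol on the left is difluoroethanol, `[OH:9][CH2:8]C(F)F`. Its carbon C8 carries the hydroxyl oxygen O9, the hydrogen H8, a second hydrogen and a difluoromethyl group, and O9 carries H9. The fluorines stand on the carbon next to C8, not on C8 itself. The imine beside it, `[CH2:4]=[N:7]c1cccc(C#N)c1`, ends in a methylene carbon, C4, doubly bonded to N7. C4 bears two hydrogens, and N7 bears no hydrogen; its remaining bond goes to a benzene ring with a cyano group meta to the nitrogen. On the right stands difluoroacetaldehyde, `[O:9]=[CH:8]C(F)F`, in which C8 has a double bond to O9 and bears one hydrogen and the difluoromethyl group. Its partner is the amine `[CH3:4][NH:7]c1cccc(C#N)c1`, in which N7 bears the former H9, the benzene ring and a methyl group made up of C4, its two original hydrogens and H8. Two bonds form and two break. H8 passes from C8 to C4: H8-C8 breaks, and H8-C4 is a new bond. H9 passes from O9 to N7: O9-H9 breaks, and H9-N7 is a new bond. C8-O9 rises to a double bond, and C4-N7 drops to a single bond. Each reaction energy is taken between the separate, relaxed molecules of the two sides; the geometries come from B3LYP-D3(BJ)/def2-SVP and stay the same at both levels; electronic energies in the gas phase are used throughout. From M06-2X/def2-TZVP to ωB97M-V/def2-TZVP this step's reaction energy goes from -2.7 kcal/mol to -3.9 kcal/mol; that is a shift of -1.2 kcal/mol. For this class (188 counted steps), the shift has its median at -1.2 kcal/mol; -1.6 kcal/mol to -0.9 kcal/mol holds eight of ten; not among those counted, this step lies inside that span. Given a further step of the class, the class's rule gives that step's reaction energy at ωB97M-V/def2-TZVP as the one at M06-2X/def2-TZVP less 1.2 kcal/mol, usually to within 0.4 kcal/mol, that span's farthest reach from its median; the margin is on the shift between the two levels alone, not on how accurate either level is. On this step -2.7 kcal/mol less 1.2 kcal/mol gives -3.9 kcal/mol, which is the value computed at ωB97M-V/def2-TZVP to the tenth; taken over unchanged, the value at M06-2X/def2-TZVP would lie 1.2 kcal/mol from the one at ωB97M-V/def2-TZVP.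

How often such an estimate holds was counted on some computed cases of the class; for further cases it may hold less often.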